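`CS[C:4](=[S:11])[O:2][CH2:5][CH:7](C)C`

Notes to self on the isobutyl syn-eliminations, starting from the drawings. All four members carry the same carbon skeleton: C7 bears two methyl groups and the hydrogen H7, and next to it sits the methylene carbon C5. What hangs on C5, at position 2, is what differs. In every member the group on C5 ends in an atom that can reach back to H7. H7-C7 breaks, the bond from C5 to position 2 breaks, a new bond from H7 to the terminal atom forms, and C7-C5 rises to a double bond. The alkene `[CH2:5]=[C:7](C)C` comes out each time, plus one small fragment that carries H7 away.

Now the members as drawn. The xanthate member is `CSC(=S)OCC(C)C`, and its labelled reaction is `CS[C:4](=[S:11])[O:2][CH2:5][CH:7](C)C>>CS[C:4]([SH:11])=[O:2].C[C:7](C)=[CH2:5]`. Here C5 is bonded to oxygen, O2, which is joined through C4 to the thiocarbonyl sulfur S11. C5-O2 breaks and H7-S11 forms. Counting H7, C7, C5, O2, C4 and S11 gives a ring of six atoms at the transition state. The extra atom C4 also has to reshuffle: O2-C4 rises to a double bond and C4-S11 drops to a single bond.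

The other three form one group, with a ring of five atoms and an oxygen directly on position 2 as the taker of H7. The methyl sulfoxide member `C[CH:7](C)[CH2:5][S@:2](C)=[O:10]` has S2 with O10 and one methyl group; C5-S2 breaks, H7-O10 forms and S2-O10 drops to a single bond. The amine oxide member `C[CH:7](C)[CH2:5][N+:2](C)(C)[O-:9]` has N2 with a formal positive charge, two methyl groups, and O9 with a formal negative charge; C5-N2 breaks and H7-O9 forms. The methyl selenoxide member `C[CH:7](C)[CH2:5][Se@:2](C)=[O:6]` is drawn like the sulfoxide with selenium in place of sulfur; C5-Se2 breaks, H7-O6 forms and Se2-O6 drops to a single bond.

What would one guess from that alone? The forecaster reasoned that the alkene part is shared, so that the ranking should rest on the leaving group. It expected the selenoxide to be easiest, with a long and weak carbon-selenium bond, a strongly basic oxygen and a selenium that should bear positive charge well. The amine oxide should come next in the forecaster's view: a truly anionic oxygen would make the proton removal cheap, but the short carbon-nitrogen bond was expected to cost something. The forecaster thought the sulfoxide would sit above both, with a less basic oxygen and a carbon-sulfur bond expected to be stronger than carbon-selenium. The xanthate should be the hardest, the forecaster argued, because a strong carbon-oxygen bond would have to go while a soft thiocarbonyl sulfur of low basicity would be the proton taker.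

Before any energies, the convention: what follows is electronic energy at M06-2X/def2-TZVP on geometries from B3LYP-D3(BJ)/def2-SVP in the gas phase wherever nothing else is named, with each barrier counted from the reactant at its lowest located minimum. On the ranking, the forecast that the barriers would rise in the order the methyl selenoxide member, the amine oxide member, the methyl sulfoxide member and the xanthate member holds: in rising order of the barrier: the methyl selenoxide member, 26.7 kcal/mol; the amine oxide member, 29.0 kcal/mol; the methyl sulfoxide member, 36.8 kcal/mol; the xanthate member, 46.7 kcal/mol. At this level the series spans a range of 20.0 kcal/mol between the lowest and the highest value of the barrier in the series.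

Now the reaction energies. This level gives, in rising order of the reaction energy between the separate, relaxed molecules of the two sides at M06-2X/def2-TZVP: the methyl selenoxide member, -1.7 kcal/mol; the amine oxide member, 3.2 kcal/mol; the xanthate member, 11.4 kcal/mol; the methyl sulfoxide member, 14.7 kcal/mol. Does the reaction energy go along with the barrier here?

Among the four members, in five of the six pairs that differ in both, the lower barrier at M06-2X/def2-TZVP goes with the lower reaction energy between the separate, relaxed molecules of the two sides, in the other one with the higher.

Next, how the bonds share the work at the saddle point. For the terms: the charges are IAO charges and the bond orders are of Wiberg's kind, in the IAO basis, at B3LYP-D3(BJ)/def2-SVP. By that measure the transition state is central in all four members. How evenly do the bonds change? The calculation gives, in rising order of the synchronicity at the transition state: the xanthate member, 0.80; the amine oxide member, 0.96, and the methyl sulfoxide member, 0.98, and the methyl selenoxide member, 0.99, about the same. The xanthate member has its own detail: C5-O2 is further along than H7-S11 at the transition state of the xanthate member, and at the transition state of the xanthate member, C5-O2 is further along than H7-C7. For the sulfoxide, H7-O10, H7-C7 and C5-S2 are about equally far along at the transition state of the methyl sulfoxide member. For the remaining pair, H7-C7 and H7-O9 are about equally far along at the transition state of the amine oxide member, and at the transition state of the methyl selenoxide member, H7-C7 and H7-O6 are about equally far along.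

Last, the charges, one atom at a time. For the moving hydrogen the calculation gives, in rising order of the charge on H7 at the transition state: the xanthate member, 0.17 e; the methyl selenoxide member, 0.22 e, and the methyl sulfoxide member, 0.23 e, and the amine oxide member, 0.24 e, about the same. For the carbon that lets go of the leaving group it gives, in rising order of the charge on C5 at the transition state: the methyl selenoxide member, -0.27 e, and the methyl sulfoxide member, -0.26 e, about the same; the amine oxide member, -0.21 e; the xanthate member, -0.06 e. And for position 2 itself it gives, in rising order of the charge on the atom named at the transition state: the xanthate member, O2, -0.42 e; the amine oxide member, N2, 0.12 e; the methyl sulfoxide member, S2, 0.63 e; the methyl selenoxide member, Se2, 0.71 e.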